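Two new bonds have to be made in `CC(=O)[CH:3]=[N+:7]=[N-:8].CCC(=O)/[CH:6]=[CH:9]/C>>CCC(=O)[C@@H:6]1[C@@H:3](C(C)=O)[N:7]=[N:8][C@H:9]1C`: C3-C6 and N8-C9. No bond is drawn as cut; C3-N7 drops to a single bond, and so does C6-C9. What do you find on the atoms? C3 carries an acetyl group and is bonded to N7, and N7 to N8. C6 carries a propanoyl group, and C9 a methyl group. Walk round the product and you pass C3, N7, N8, C9 and C6, then return to C3: a five-membered ring.

The step drawn here, read from left to right, is a 1,3-dipolar cycloaddition of a diazo compound to an alkene.

Where was the geometry found? The saddle point and the minima on both sides were optimised at B3LYP-D3(BJ)/def2-SVP, and every other level here is a single point on those geometries. That leaves you two open questions. How high is the barrier? And how far does that number differ from level to level?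

One convention comes first: what follows is electronic energy at B3LYP-D3(BJ)/def2-SVP in the gas phase, with each barrier counted from the separated molecules, wherever nothing else is named. For this step the calculation gives a 13.1 kcal/mol barrier above the separated molecules, in electronic energy at B3LYP-D3(BJ)/def2-SVP in the gas phase. What about the whole step? Here you have a -26.4 kcal/mol reaction energy between the separate, relaxed molecules of the two sides, in electronic energy at B3LYP-D3(BJ)/def2-SVP in the gas phase.

Now go through the other levels by name. Which one shares part of its name with the geometry's level? The saddle point there has a 22.1 kcal/mol barrier above the separated molecules, in electronic energy at B3LYP/6-31G(d)//B3LYP-D3(BJ)/def2-SVP in the gas phase. For the whole step you get a -20.8 kcal/mol reaction energy between the separate, relaxed molecules of the two sides, in electronic energy at B3LYP/6-31G(d)//B3LYP-D3(BJ)/def2-SVP in the gas phase. From B3LYP-D3(BJ)/def2-SVP to B3LYP/6-31G(d)//B3LYP-D3(BJ)/def2-SVP the barrier, counted from the separated molecules, rises by 9.0 kcal/mol; both barriers are in electronic energy in the gas phase.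

Next comes a further single point, which yields a 15.1 kcal/mol barrier above the separated molecules, in electronic energy at PBE0-D3(BJ)/def2-TZVP//B3LYP-D3(BJ)/def2-SVP in the gas phase. The two sides are linked by a -30.7 kcal/mol reaction energy between the separate, relaxed molecules of the two sides, in electronic energy at PBE0-D3(BJ)/def2-TZVP//B3LYP-D3(BJ)/def2-SVP in the gas phase. From B3LYP-D3(BJ)/def2-SVP to PBE0-D3(BJ)/def2-TZVP//B3LYP-D3(BJ)/def2-SVP the barrier, counted from the separated molecules, rises by 2.0 kcal/mol; both barriers are in electronic energy in the gas phase.

What does the next name on your list say? The saddle point has a 19.4 kcal/mol barrier above the separated molecules, in electronic energy at M06-2X/def2-TZVP//B3LYP-D3(BJ)/def2-SVP in the gas phase. Across the step you find a -27.2 kcal/mol reaction energy between the separate, relaxed molecules of the two sides, in electronic energy at M06-2X/def2-TZVP//B3LYP-D3(BJ)/def2-SVP in the gas phase. From B3LYP-D3(BJ)/def2-SVP to M06-2X/def2-TZVP//B3LYP-D3(BJ)/def2-SVP the barrier, counted from the separated molecules, rises by 6.3 kcal/mol; both barriers are in electronic energy in the gas phase.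

The remaining two levels have related names, so take them as a pair. The former yields a 16.2 kcal/mol barrier above the separated molecules, in electronic energy at ωB97X-D/def2-SVP//B3LYP-D3(BJ)/def2-SVP in the gas phase. For the whole step it yields a -33.7 kcal/mol reaction energy between the separate, relaxed molecules of the two sides, in electronic energy at ωB97X-D/def2-SVP//B3LYP-D3(BJ)/def2-SVP in the gas phase. From B3LYP-D3(BJ)/def2-SVP to ωB97X-D/def2-SVP//B3LYP-D3(BJ)/def2-SVP the barrier, counted from the separated molecules, rises by 3.1 kcal/mol; both barriers are in electronic energy in the gas phase. The latter yields a 17.8 kcal/mol barrier above the separated molecules, in electronic energy at ωB97M-V/def2-TZVP//B3LYP-D3(BJ)/def2-SVP in the gas phase. Its figure for the whole step is a -31.7 kcal/mol reaction energy between the separate, relaxed molecules of the two sides, in electronic energy at ωB97M-V/def2-TZVP//B3LYP-D3(BJ)/def2-SVP in the gas phase. From B3LYP-D3(BJ)/def2-SVP to ωB97M-V/def2-TZVP//B3LYP-D3(BJ)/def2-SVP the barrier, counted from the separated molecules, rises by 4.7 kcal/mol; both barriers are in electronic energy in the gas phase.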